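`C[CH:6](N)[NH:7][CH:9]=O`

How high is the barrier of the step that splits one molecule into two, and what margin belongs on an estimate for a further step classed with it?

The bonds change in a ring of four atoms at the saddle point, C6, N7, C9 and H6, in the reaction `C[CH:6](N)[NH:7][CH:9]=O>>[H]/[N:7]=[C:6](/C)N.O=[CH2:9]`. The steps classed with this one are steps that start from one molecule, taken from two public data sets and computed anew; they share one pattern of bonds with it: a carbon-hydrogen bond forms, a carbon-hydrogen bond breaks, a carbon-nitrogen bond breaks and a carbon-nitrogen single bond becomes a double bond. The sorting looks at the changing bonds and at which of them share an atom, at nothing beyond in the molecule; the members hold up to 10 non-hydrogen atoms.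

The reactant `C[CH:6](N)[NH:7][CH:9]=O` is a formamide. N7 bears one hydrogen, the formyl carbon C9 and C6; C9 bears a hydrogen and a doubly bound oxygen; C6 is a saturated carbon with H6, a methyl group and an amino group. C6-H6 and N7-C9 break, and the one molecule parts into two. C9-H6 forms: C9 is now the carbon of formaldehyde, `C=O`, with two hydrogens and the oxygen. C6-N7 rises to a double bond, and `[H]/[N:7]=[C:6](/C)N` is an amidine: C6 now bears the methyl group, the amino group and the double bond to N7, and N7 bears one hydrogen.

Both barriers count from the minimum at the reactant end of the path, at B3LYP-D3(BJ)/def2-SVP in the gas phase, with geometries and harmonic frequencies of that level; in this class one molecule passes through the saddle point. At absolute zero the vibrations still hold energy, the zero-point energy; its change up to the saddle point corrects the electronic barrier. With zero-point energy the barrier of this step reads 61.0 kcal/mol, in electronic energy 64.3 kcal/mol: they differ by the correction, -3.3 kcal/mol. 83 of this class's steps give a median correction of -4.1 kcal/mol; their middle four fifths span -5.1 kcal/mol to -3.6 kcal/mol; the step told here lies over that range. An estimate for a further step of the class: its electronic barrier with 4.1 kcal/mol taken off, give or take 1.0 kcal/mol; at least four counted steps in five bear that out. On this step the rule predicts 60.2 kcal/mol, the calculation finds 61.0 kcal/mol, 0.8 kcal/mol away, inside the margin; the margin is the greater distance from the median to an end of the range, so a step past the end nearer the median may still fall inside it.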